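How close does a forecast made from the structures alone come to the barrier and the transition state of this step?

The forecaster could see the structures, the bonds that change, the level, the medium and what was asked, and it could see no number of the calculation. So let us begin with the drawing it had in front of it: `C[C:4](C)=[CH:1]F.Clc1ccc([C:2](=[O:6])[O:9][OH:10])cc1>>C[C:4]1(C)[C@H:1](F)[O:10]1.Clc1ccc([C:2]([OH:6])=[O:9])cc1`. As drawn, from left to right, this step is an epoxidation of an alkene by a peracid (the Prilezhaev reaction). Partner A is `C[C:4](C)=[CH:1]F`, which bears C1 and C4, and partner B is `[O:6]=[C:2]([O:9][OH:10])c1ccc(Cl)cc1`, which bears C2, H10, O6, O9 and O10.

Read the drawing slowly. C1 and C4 share the double bond, C1 carries the fluorine, and C4 carries two methyl groups. On the other side, O10 carries H10 and is joined to O9, O9 is joined to C2, and C2 also bears the carbonyl oxygen O6 and the ring with its chlorine. From these drawings, C4-O10, C1-O10 and H10-O6 form, while O10-H10 and O10-O9 break.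

Now the reasoning. The forecaster reasoned that the two methyl groups on C4 would donate into the double bond and lower the barrier. It reasoned that the fluorine on C1 would pull electron density out of the double bond, working against the methyl groups. The forecaster thought that the chlorine on the ring would make partner B a somewhat better electrophile. It assumed that the loss of translational and rotational entropy would add to the electronic barrier. The forecaster concluded that a balance of these effects would give one figure for the free-energy barrier from the separated molecules.

The forecaster expected the transfer of H10 to be incomplete at the transition state. It pictured H10 still bonded to O10 but stretched and the new bond to O6 forming. It reasoned that proton motion would lag behind oxygen transfer. The forecaster guessed one length for O10-H10 and one for H10-O6. The forecaster pictured O10-O9 only partly broken and the two new carbon-oxygen bonds still long. It concluded that the transition state would be central.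

That is everything the forecast rests on. Now open the calculation and take the same questions in the same order: the height of the step, the two lengths at H10, and then the look of the transition state.

For the energies that come now, here the level is ωB97M-V/def2-TZVP//B3LYP-D3(BJ)/def2-SVP in the gas phase, energies are told in free energy (harmonic, 1 atm) and a barrier is measured from the separated molecules, save where something else is named. Level after level on the same structures (the saddle point and the minima on both sides, from B3LYP-D3(BJ)/def2-SVP), the barrier in free energy (harmonic, 1 atm) above the separated molecules in the gas phase reads 20.2 kcal/mol at B3LYP-D3(BJ)/def2-SVP, 33.0 kcal/mol at M06-2X/6-311+G(d,p), 23.7 kcal/mol at PBE0-D3(BJ)/def2-SVP, 28.6 kcal/mol at ωB97X-D/6-311+G(d,p) and 30.9 kcal/mol at ωB97M-V/def2-TZVP. The blind forecast of 14.0 kcal/mol for the barrier in free energy (harmonic, 1 atm) above the separated molecules at ωB97M-V/def2-TZVP//B3LYP-D3(BJ)/def2-SVP in the gas phase turned out 16.9 kcal/mol too low. Across the two sides of the step, the calculation has a -56.4 kcal/mol reaction energy at ωB97M-V/def2-TZVP//B3LYP-D3(BJ)/def2-SVP in the gas phase, in free energy (harmonic, 1 atm), between the separate, relaxed molecules of the two sides.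

The optimised structure at the top of the climb has a single imaginary frequency of 417i cm-1. Look at the proton there. The bond it starts on has O10-H10 measuring 0.99 Å at the reactant end of the path, against O10-H10 measuring 1.01 Å at the transition state. The forecast of 1.03 Å for O10-H10 turned out 0.02 Å too long, which counts as a hit. The bond it is heading for shows H10-O6 measuring 1.63 Å, against H10-O6 measuring 0.99 Å at the product end of the path. The blind forecast of 1.55 Å for H10-O6 at the transition state turned out 0.08 Å too short, which counts as a hit.

The heavier atoms come next. C4-O10 at the transition state, 2.14 Å, is longer than C1-O10, 2.08 Å, and the product end of the path has C4-O10 measuring 1.48 Å at the product end of the path and C1-O10 measuring 1.39 Å. The peroxide link shows O10-O9 measuring 1.42 Å at the reactant end of the path, against O10-O9 measuring 1.81 Å at the transition state.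

Lengths tell one part of the story, and bond orders and charges tell another. Here, by bond order is meant the Wiberg bond order in the IAO basis, by charge the IAO charge, at B3LYP-D3(BJ)/def2-SVP. Which way does the charge flow? Partner A has given up 0.35 e of charge at the transition state, and partner B has taken up 0.35 e of charge at the transition state. Between the frontier orbitals, the gap from the HOMO of partner A to the LUMO of partner B at B3LYP-D3(BJ)/def2-SVP, 4.4 eV, is smaller than the gap from the HOMO of partner B to the LUMO of partner A at B3LYP-D3(BJ)/def2-SVP, 7.9 eV.

Last comes the look of the transition state. Along the path the bonds change in one stage. For the two carbon-oxygen bonds, C4-O10 has covered 28% of the way to its product bond order at the transition state, and C1-O10 has covered 28% of the way to its product bond order. O10-O9 has covered 45% of the way to its product bond order, and O10-H10 has covered 8% of the way to its product bond order. H10-O6 has covered 13% of the way to its product bond order. On average the several forming and breaking bonds stand at 25% of their change in bond order, with a synchronicity of 0.72 at the transition state. The blind forecast that the transition state would be central does not hold: this is an early transition state.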